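A dipole meets a triple bond: that is what the forecaster thought on seeing the two molecules. I follow its reasoning before I touch a number.

I start with the structures. Partner A is `C=CC[N+:3](=[CH2:7])[O-:2]`, which bears O2, N3 and C7, and partner B is `[CH:1]#[C:9]C(=O)OCC`, which bears C1 and C9. The whole change is `C=CC[N+:3](=[CH2:7])[O-:2].CCOC(=O)[C:9]#[CH:1]>>C=CC[N:3]1[CH2:7][C:9](C(=O)OCC)=[CH:1][O:2]1`. Two new bonds are needed. C7-C9 forms, and O2-C1 forms. With N3 between O2 and C7, the reacting atoms form a ring of five atoms. The ester group stays on C9, and the allyl group stays on N3. The product `C=CCN1CC(C(=O)OCC)=CO1` holds the closed ring.

Now the forecast. The forecaster reasoned that the filled frontier orbital of the dipole would feed the empty one of the alkyne. It thought that the ester group would pull density out of the triple bond. The forecaster judged that an ester on the alkyne and a small dipole should give a barrier of middling height. The forecaster argued that the alkyne would need only a slight bend at the saddle point, so the forming bonds should still be long there. It expected both distances to stand clearly above their final values, and it expected the carbon-carbon distance to be the longer of the two. The forecaster concluded that the transition state would be early.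

That is all I take from it. I turn to the calculation, geometry before energy.

I ask how many stages the path has, and the answer is that the path has a single stage. I look at the carbon-carbon contact next. The optimised saddle point has C7-C9 at 2.28 Å at the transition state, and the closed ring has C7-C9 at 1.51 Å at the product end of the path. On this distance, the blind forecast of 2.30 Å for C7-C9 at the transition state came out 0.02 Å too long, which counts as a hit.

Then the oxygen end. Here I find O2-C1 at 1.97 Å, against O2-C1 at 1.34 Å at the product end of the path. The blind forecast of 2.10 Å for O2-C1 at the transition state came out 0.13 Å too long, which counts as a hit.

How far have the bonds come? I need a convention for that: bond orders are Wiberg bond orders in the IAO basis and charges are IAO charges, at B3LYP-D3(BJ)/def2-SVP. By this count, C7-C9 stands at 27% of its change in bond order at the transition state. Likewise, O2-C1 stands at 34% of its change in bond order. For the pair, the two forming bonds have made 30% of their change in bond order on average. As to where the saddle point lies on the path, the blind forecast that the transition state would be early holds: the saddle point is early.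

Charge moves as well. In the calculation, partner A has given up 0.13 e of charge at the transition state.

Now the energies. I fix the convention once: the level is ωB97M-V/def2-TZVP//B3LYP-D3(BJ)/def2-SVP in the gas phase and the energies are given in electronic energy, unless something else is named; a barrier is counted from the separated molecules. The end of the path comes as a reaction energy in electronic energy between the separate, relaxed molecules of the two sides at ωB97M-V/def2-TZVP//B3LYP-D3(BJ)/def2-SVP in the gas phase that comes to -60.0 kcal/mol. What does the saddle point cost each molecule? At the level of the geometry, the 12.6 kcal/mol of electronic energy to distort partner A, the 8.9 kcal/mol of electronic energy to distort partner B and the electronic interaction energy of -20.0 kcal/mol between them add up to the barrier of 1.5 kcal/mol in electronic energy above the separated molecules at B3LYP-D3(BJ)/def2-SVP in the gas phase.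

That leaves the climb itself. The computed result is a 6.0 kcal/mol barrier in electronic energy above the separated molecules at ωB97M-V/def2-TZVP//B3LYP-D3(BJ)/def2-SVP in the gas phase. For the height of the climb, the blind forecast of 17.0 kcal/mol for the barrier in electronic energy above the separated molecules at ωB97M-V/def2-TZVP//B3LYP-D3(BJ)/def2-SVP in the gas phase came out 11.0 kcal/mol too high.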